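`C1CC([C:4]([CH:9]=[C:2]=[O:1])=[O:7])C1.C[C:10]#[CH:8]`

The bonds to be made are O7-C10 and C2-C8, and the list of bonds broken outright is empty: `C1CC([C:4]([CH:9]=[C:2]=[O:1])=[O:7])C1.C[C:10]#[CH:8]>>C[c:10]1[o:7][c:4](C2CCC2)[cH:9][c:2](=[O:1])[cH:8]1`. The step drawn here, read from left to right, is a [4+2] cycloaddition of an alpha-oxoketene with an alkyne to a 4H-pyran-4-one.

In `[O:1]=[C:2]=[CH:9][C:4](=[O:7])C1CCC1`, C2 is the central carbon of a ketene unit, doubly bonded to both O1 and C9. C9 carries one hydrogen and is singly bonded to C4, and C4 bears the carbonyl oxygen O7 and the cyclobutyl ring. In `[CH:8]#[C:10]C`, a triple bond joins C10, which bears the methyl group, to C8, which bears the terminal hydrogen. O7 and C2 are the ends of the four-atom chain O7, C4, C9, C2, and C10 and C8 are the two ends of the alkyne, so each new bond ties a chain end to an alkyne carbon.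

The structure `C[c:10]1[cH:8][c:2](=[O:1])[cH:9][c:4](C2CCC2)[o:7]1` contains a six-membered ring with one oxygen in it and a carbonyl group across from that oxygen. Its ring runs O7, C4, C9, C2, C8, C10 and back to O7. The cyclobutyl ring stays on C4, the methyl group stays on C10, and O1 stays on C2 as the carbonyl oxygen. As drawn, C4-C9 is single on the left and double on the right, O7-C4 and C9-C2 are double on the left and single on the right, and C10-C8 is triple on the left and double on the right.

What the drawings leave open concerns the path: how high it climbs, and how the two new bonds share the work. Its energies and bond orders need their terms. The level is B3LYP-D3(BJ)/def2-SVP in the gas phase and the energies are given in electronic energy, unless something else is named; a barrier is counted from the complex of the two partners. The charges are IAO charges and the bond orders are of Wiberg's kind, in the IAO basis.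

The pairs of atoms to look at along the path are O7 with C10 and C2 with C8. 1% into the stretch of the path in which the bonds change, the electronic energy at B3LYP-D3(BJ)/def2-SVP in the gas phase stands at 12.0 kcal/mol above the complex of the two partners; O7-C10 is 2.54 Å long (bond order 0.03), C2-C8 is 2.46 Å long (0.08).

Where on the path does the transition state lie? The transition state lies at 31% of the stretch of the path in which the bonds change. How high does that saddle point stand? The climb comes out as a barrier of 18.5 kcal/mol in electronic energy above the complex of the two partners at B3LYP-D3(BJ)/def2-SVP in the gas phase. Set beside it is a barrier of 24.5 kcal/mol in electronic energy above the complex of the two partners at ωB97M-V/def2-TZVP//B3LYP-D3(BJ)/def2-SVP in the gas phase.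

How far have the two new bonds come at that saddle point? The two forming bonds have made 23% of their change in bond order at the transition state, on average: by that measure (under 40% early, over 60% late) it is early; where it lies on the way, in per cent of the stretch, is another measure. Do C2-C8 and O7-C10 change together, or one behind the other? Along the path O7-C10 lags behind C2-C8. The path runs in one stage. Each forming bond has its own midpoint on the stretch: C2-C8 is half changed at 41% of the stretch of the path in which the bonds change, and O7-C10 is half changed at 63% of that stretch.

The same pairs, C2 with C8 and O7 with C10, are the ones to read at a further point. 75% into the stretch of the path in which the bonds change, the electronic energy at B3LYP-D3(BJ)/def2-SVP in the gas phase stands at 11.2 kcal/mol below the complex of the two partners; O7-C10 is 1.83 Å long (bond order 0.70), C2-C8 is 1.55 Å long (0.94). The point at 75% of that stretch is not the path's end: its energy stands 46.4 kcal/mol above the minimum at the product end of the path. The calculation gives a reaction energy in electronic energy between the minima at the two ends of the path at B3LYP-D3(BJ)/def2-SVP in the gas phase that comes to -57.6 kcal/mol.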